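`[CH:6]#[N+:2][S-:1].CO[CH:7]=[CH2:8]>>CO[C@H:7]1[S:1][N:2]=[CH:6][CH2:8]1`

`c1ccc([C:6]#[N+:2][S-:1])cc1.CO[CH:7]=[CH2:8]>>CO[C@@H:7]1[S:1][N:2]=[C:6](c2ccccc2)[CH2:8]1`

Taken from left to right as drawn, the one reaction is a 1,3-dipolar cycloaddition of a nitrile sulfide to an alkene and so is the other.

The single change between the two reactions is the group on C6: a hydrogen atom in the hydrogen member, a phenyl ring in the phenyl member. The left-hand side of each member holds two molecules. One is the nitrile sulfide, a chain of C6, N2 and S1 with a triple bond between C6 and N2, a positive formal charge on N2 and a negative formal charge on S1. The other is an alkene with a methoxy group on C7 and a methylene end at C8. The right-hand side of each member holds one molecule, and that molecule contains a five-membered ring. The ring runs through S1, N2, C6, C8 and C7 and carries no formal charges. Two bonds form, C6-C8 and S1-C7. None of the drawn connections between atoms is lost: C6-N2 is a double bond on the right-hand side, and C8-C7 drops to a single bond. The changed group stands directly on C6, an atom whose bonds change, on the left-hand side and on the right-hand side alike.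

Neither kind of energy has structures of its own: structures and harmonic frequencies are those of B3LYP-D3(BJ)/def2-SVP; both reaction energies are defined alike: the difference between the separate, relaxed molecules of the two sides, with the left-hand side subtracted; lower means more negative or less positive, and a lower member is named only where the two differ by more than 1.0 kcal/mol; the four reaction energies are computed at B3LYP-D3(BJ)/def2-SVP for the gas phase; the conditions behind a free energy are an ideal gas at 1 atm for each molecule, and 298.15 K; where two molecules become one, the free motion of two is traded for vibration in one, and the entropy so lost puts the reaction energy in free energy above the electronic one.

In electronic energy, -44.8 kcal/mol is computed as the reaction energy of the hydrogen member, -42.3 kcal/mol as that of the phenyl member; the difference comes to 2.5 kcal/mol, and the lower value belongs to the hydrogen member.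

The reaction energies in free energy are -29.1 kcal/mol (the hydrogen member) and -26.0 kcal/mol (the phenyl member): a difference of 3.1 kcal/mol, and the hydrogen member lies lower.

The difference, the phenyl member's reaction energy less the hydrogen member's, is what a formal exchange would cost or give: the phenyl member's reaction forwards together with the hydrogen member's backwards.

On going from electronic energy to free energy the reaction energy of the hydrogen member shifts by +15.7 kcal/mol, the one of the phenyl member by +16.3 kcal/mol; the difference reads +2.5 kcal/mol in electronic energy and +3.1 kcal/mol in free energy and so changes by 0.6 kcal/mol.

The count for this class covers 1,131 pairs built from 621 reactions: 0.7 kcal/mol is the median size of a difference's change, 17.4 kcal/mol that of a reaction energy's shift; in eight pairs out of ten the change is 1.4 kcal/mol or less; a lower member is named in electronic energy in 879 pairs; in free energy that member stays lower in 802, gives way in none, and the call is too close in 77; this pair was itself counted.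

Looking ahead to the next pair of this class, estimate the difference in free energy by the one in electronic energy; eight times out of ten the two lie within 1.4 kcal/mol; in 802 of the 879 ranked pairs the lower member stays the same; single reaction energies are shifted at least twice as much, 17.4 kcal/mol against 0.7 kcal/mol in the median; the accuracy of the harmonic treatment is not what these counts test.

The rule, applied to this pair, misses by 0.6 kcal/mol, within the 1.4 kcal/mol allowed; the ranking is the same both times: the hydrogen member lies lower in electronic energy and in free energy.

How often such an estimate holds was counted on some computed cases of the class; for further cases it may hold less often.

On the same geometries the more reliable ωB97M-V/def2-TZVP gives electronic reaction energies of -52.0 kcal/mol for the hydrogen member and -50.2 kcal/mol for the phenyl member.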